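The forecaster pictured a chain curling up into a ring on seeing `FC(F)(F)[C:6]([CH:8]=[CH2:9])=[N+:5]=[N-:2]>>FC(F)(F)[C:6]1=[CH:8][CH2:9][N:2]=[N:5]1`. The step drawn here, read from left to right, is a 1,5-electrocyclisation of a vinyldiazo compound to a 3H-pyrazole.

What does the drawing itself settle? C6 carries the trifluoromethyl group, the vinyl group and the diazo unit. N5 is bonded to C6, and N2 stands at the open end of the diazo unit. C9 is the methylene end of the vinyl group. The product as drawn holds a five-membered ring. Its members are C6, C8, C9, N2 and N5. One new bond is drawn, C9-N2. C8-C6 rises to a double bond, and C9-C8 and C6-N5 drop to single bonds. N5-N2 is drawn double on both sides.

What remains open is how hard the closure is and how the top of the climb looks, and the drawing cannot answer either question. The forecaster reasoned that the trifluoromethyl group would pull charge out of the diazo carbon. That should make N2 a poorer nucleophile and raise the barrier over that of the unsubstituted compound. The forecaster argued that a group on neither reacting atom would not change the barrier dramatically. It thought that trading some nitrogen-nitrogen multiple bonding for a new sigma bond would help the closure along. The forecaster concluded with one definite figure for the barrier.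

And the geometry at the top of the climb? The forecaster expected N2 and C9 to stay long apart there, since it judged the closure concerted with modest charge transfer. That distance should lie about midway between the separation in the open chain and the finished bond. A midway distance would make the transition state central.

Each of these claims now needs its number. Which energies are meant? The level is ωB97M-V/def2-TZVP//B3LYP-D3(BJ)/def2-SVP in the gas phase and the energies are given in electronic energy, unless something else is named; a barrier is counted from the reactant at its lowest located minimum. How do the two sides of the step compare? The step comes with a reaction energy of -13.5 kcal/mol in electronic energy between the separate, relaxed molecules of the two sides at ωB97M-V/def2-TZVP//B3LYP-D3(BJ)/def2-SVP in the gas phase. And what does the closure cost on the way there? The calculation arrives at a 25.8 kcal/mol barrier in electronic energy above the reactant at its lowest located minimum at ωB97M-V/def2-TZVP//B3LYP-D3(BJ)/def2-SVP in the gas phase. The blind forecast of 22.0 kcal/mol for the barrier in electronic energy above the reactant at its lowest located minimum at ωB97M-V/def2-TZVP//B3LYP-D3(BJ)/def2-SVP in the gas phase came out 3.8 kcal/mol too low.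

Next comes the new bond, and a distance needs a yardstick. What does the finished bond look like? The path closes on C9-N2 measuring 1.47 Å at the product end of the path. How far apart do the two atoms stand at the top of the climb? The optimised structure has C9-N2 measuring 2.19 Å at the transition state. The forecast of 2.05 Å for C9-N2 came out 0.14 Å too short, which counts as a hit.

A distance alone says nothing on how far the electrons have moved, so bond orders have to be asked for too. The bond orders are of Wiberg's kind, in the IAO basis and the charges are IAO charges, at B3LYP-D3(BJ)/def2-SVP. The new bond carries C9-N2 with a bond order of 0.46 at the transition state. C9-N2 stands at 41% of its change in bond order. What of three of the other bonds in the ring? The same structure shows C8-C6 with a bond order of 1.42, C9-C8 with a bond order of 1.45 and N5-N2 with a bond order of 2.12.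

One question is left: how does the path run, and where on it does the saddle point stand? Along the path the bonds change in one stage. The blind forecast that the transition state would be central holds: the transition state is central.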